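The bonds to be made and broken can be read from the reaction as drawn, `C[Si](C)(C)C[C@:7]1(C)[CH:8]=[CH:1][O:4]1>>C[Si](C)(C)C/[C:7](C)=[CH:8]/[CH:1]=[O:4]`. Exactly one bond breaks, O4-C7, and no pair of atoms that stood apart in the reactant becomes bonded. The other three changes are changes of order between atoms that stay joined: O4-C1 rises to a double bond, C8-C7 rises to a double bond, and C1-C8 drops to a single bond.

The reactant is a four-membered ring of O4, C1, C8 and C7, drawn with a double bond between C1 and C8 and with the oxygen joined by single bonds to C1 and C7. C1 and C8 each carry one hydrogen. C7 carries a methyl group and a trimethylsilylmethyl group, and with O4 and C8 as its other two neighbours it is a stereocentre, drawn with a defined configuration. The silicon atom stands on the methylene carbon attached to C7, and none of its bonds is among those that change.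

The product is an open chain. O4 ends it as the oxygen of an aldehyde at C1, C1 is joined by a single bond to C8, and C8 is joined by a double bond to C7. C7 keeps both of its substituents and is no longer a stereocentre. The product has a defined double-bond geometry in its place: across C8-C7 the trimethylsilylmethyl group stands opposite C1, and the methyl group stands on the side of C1. Reactant and product are isomers, one molecule giving one molecule, with every change confined to the four ring atoms. How high is the saddle point between these two structures?

No structure was relaxed in a solvent: each number there rests on single points at the gas-phase geometries and is set against the gas phase; energies are electronic, at B3LYP-D3(BJ)/def2-SVP, the barrier counted from the minimum at the reactant end of the path; 0.5 kcal/mol or less counts as about the same. The calculation gives the ring opening a barrier of 14.8 kcal/mol in the gas phase. The conductor-like model lowers the barrier by 2.0 kcal/mol in acetonitrile and lowers it by 1.0 kcal/mol in toluene. SMD lowers the barrier by 1.8 kcal/mol in acetonitrile and lowers it by 0.8 kcal/mol in toluene. For each solvent the two continuum models, the conductor-like one and SMD, give barriers within 0.5 kcal/mol of each other. Charges are IAO charges. The labelled atoms are O4, C1, C8 and C7 of the ring as drawn, and the bonds that change at them are O4-C7, O4-C1, C8-C7 and C1-C8. Signs aside, the labelled atoms bear 0.26 e more charge at the transition state than at the reactant end of the path. Of every 100 steps computed alike whose labelled atoms bear over 0.10 e more charge, signs aside, at the transition state, acetonitrile in the conductor-like model lowers the barrier in 64, leaves it about the same in 20 and raises it in 16: this step is one of the 64 with the lower barrier; in SMD acetonitrile lowers this step's barrier.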